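`C/[N+:3]([CH2-:4])=[CH:1]/[C:6](C)=O.OC[C:5]#[CH:9]>>C[N:3]1[CH2:4][CH:9]=[C:5](CO)[C@@H:1]1[C:6](C)=O`

`C/[N+:3]([CH2-:4])=[CH:1]/[C:6](C)=O.c1ccc([C:5]#[CH:9])nc1>>C[N:3]1[CH2:4][CH:9]=[C:5](c2ccccn2)[C@H:1]1[C:6](C)=O`

As drawn, from left to right, either reaction is a 1,3-dipolar cycloaddition of an azomethine ylide to an alkyne.

One thing differs between the two: the group on C5 of the alkyne, a hydroxymethyl group in the hydroxymethyl member and a 2-pyridyl group in the 2-pyridyl member. In the hydroxymethyl member, C5 is bonded to a methylene carbon that carries a hydroxyl group. In the 2-pyridyl member, C5 is bonded to the ring carbon next to the nitrogen of a pyridine ring. C9, the other alkyne carbon, carries a hydrogen in both members.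

The ylide is the same molecule in both: N3 carries a methyl group and a formal positive charge, C4 is a methylene end with a formal negative charge, and C1, double-bonded to N3, bears an acetyl group through its carbonyl carbon C6.

Two bonds form, C1-C5 and C4-C9, and no bond is drawn as breaking. C5-C9, drawn triple in the alkyne, is double in the product, and C1-N3, drawn double in the ylide, is single in the product. The changed group stands directly on a reacting atom: C5, one end of the new bond C1-C5.

Each product holds a five-membered ring with one nitrogen in it. In ring order the atoms are N3, C4, C9, C5 and C1, with C1 bonded back to N3. The methyl group stays on N3, the acetyl group on C1, and each member's own group on C5.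

The two barriers have one kind of zero: the separated molecules; the energies at both levels rest on the geometries optimised at B3LYP-D3(BJ)/def2-SVP; gaps of 1.0 kcal/mol or less are left uncalled; electronic energy and the gas phase hold for every barrier here.

At M06-2X/def2-TZVP the calculation gives 4.7 kcal/mol for the hydroxymethyl member and 2.4 kcal/mol for the 2-pyridyl member; between the two lies a gap of 2.3 kcal/mol, the 2-pyridyl member being the lower.

At ωB97M-V/def2-TZVP, the hydroxymethyl member has a barrier of 4.5 kcal/mol and the 2-pyridyl member one of 2.3 kcal/mol: the two lie 2.2 kcal/mol apart, and the 2-pyridyl member has the lower barrier.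

With the change of level the hydroxymethyl member's barrier moves by -0.2 kcal/mol and the 2-pyridyl member's by -0.1 kcal/mol; the gap between the two, counted as the 2-pyridyl member's barrier less the hydroxymethyl member's, changes from -2.3 kcal/mol to -2.2 kcal/mol, by 0.1 kcal/mol.

For the 77 pairs counted in this class, which 77 reactions make up, 0.6 kcal/mol is the median size of a barrier's move and 0.2 kcal/mol that of a gap's; eight of ten gaps move by 0.3 kcal/mol or less; the order that is called at M06-2X/def2-TZVP, in 51 pairs, stands at ωB97M-V/def2-TZVP in 45, is turned round in none and is too close to call in 6; the count holds this pair too.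

With a further pair of the class in view, the gap at M06-2X/def2-TZVP carries over to ωB97M-V/def2-TZVP as it is, within 0.3 kcal/mol in eight cases of ten; against a gap's 0.2 kcal/mol, a barrier's own median move is 0.6 kcal/mol: twice as much or more; none of these numbers says how accurate either level is.

Here the gap moves by 0.1 kcal/mol and so lies within the 0.3 kcal/mol that eight of ten keep; the order of the two holds, with the 2-pyridyl member the lower at M06-2X/def2-TZVP as at ωB97M-V/def2-TZVP.

How often such an estimate holds was counted on some computed cases of the class; for further cases it may hold less often.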